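Student: Which bonds have to be made and broken in `N#C[CH:2]([C-:1]=[NH2+:6])[C:3](N)=O>>N#C/[CH:2]=[C:1](\[C:3](N)=O)[NH2:6]`?

Tutor: C3-C1 has to be made and C3-C2 has to be broken. This step is classed by the bonds that change in it: a carbon-carbon bond forms, a carbon-carbon bond breaks, a carbon-carbon single bond becomes a double bond and a carbon-nitrogen double bond becomes a single bond; the other members are steps that start from one molecule, taken from a public data set and computed anew, that share this pattern. Membership goes by the changing bonds and by which of them share an atom, not by what else the molecule bears; the largest member has 10 non-hydrogen atoms. Start with the reactant, an open chain built around C2. C2 carries one hydrogen, a cyano group, C1 and C3. C1 has no hydrogen: it bears a formal negative charge and is joined by a double bond to N6, which bears two hydrogens and a formal positive charge. C3 is the carbonyl carbon of a primary amide group, bearing its oxygen and its amino group. In this step the amide group passes from C2 to C1. At the saddle point, three of the four labelled atoms form a ring, and the fourth lies outside it. In the product, which is neutral, C1-C2 rises to a double bond and C1-N6 drops to a single bond. C1 now bears the amide group and an amino group, and C2 bears the cyano group and its hydrogen. Both barriers are electronic energies in the gas phase, counted from the minimum at the reactant end of the path, on geometries from B3LYP-D3(BJ)/def2-SVP. +1.0 kcal/mol: by so much this step's barrier moves from M06-2X/def2-TZVP, 38.4 kcal/mol, to ωB97M-V/def2-TZVP, 39.4 kcal/mol. In its class, 137 steps computed alike, the same change comes to +2.1 kcal/mol in the median and to between +1.2 kcal/mol and +2.8 kcal/mol in eight of ten: this step lies under the lower end of that span. For a next step computed alike expect the barrier at ωB97M-V/def2-TZVP within 0.9 kcal/mol of its barrier at M06-2X/def2-TZVP plus the class's median: of the steps counted, eight of ten or more bear that out. This step's own barriers, 38.4 kcal/mol at M06-2X/def2-TZVP and 39.4 kcal/mol at ωB97M-V/def2-TZVP, differ by 1.0 kcal/mol; adding the median gives 40.5 kcal/mol and leaves 1.1 kcal/mol: outside the allowance; for this one step adding the median widens the miss. This step belongs to the 137 steps counted.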